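I read the groups off the drawn reaction: `C1N([CH:6][C@H](O)C1)S(Nc1ccc(C#N)c(Cl)c1C)(=O)=O.O=C([CH:5]=[CH2:8])OC>>[C@H]1(O)[C@@H:6]([CH2:8][CH:5]C(OC)=O)N(CC1)S(Nc1ccc(C#N)c(c1C)Cl)(=O)=O`. The substrate has a five-membered ring. C6 is a member of that ring and carries the unpaired electron. It is bonded to the ring nitrogen and to the ring carbon that bears the hydroxyl group. A sulfonyl group links the ring nitrogen to a second nitrogen, and that one bears the aryl ring with its methyl, chloro and cyano groups. On the methyl acrylate, C5 bears the ester group. C8 is the methylene end of the alkene.

The drawing shows an addition of a carbon radical to an alkene that carries an acceptor group.

I commit to the bond changes. C6-C8 forms. C8-C5 falls to a single bond. In the product, C5 carries the unpaired electron, next to the ester group.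

How long are these two bonds at the transition state? I begin with the alkene, which shows C8-C5 of length 1.32 Å at the path's start. For the saddle point I find a C6-C8 distance of 2.31 Å at the saddle, with C8-C5 at 1.36 Å in the transition structure. I turn to the other side of the step, and there I read C6-C8 measuring 1.54 Å at the product end, with C8-C5 measuring 1.48 Å at the path's end.

Now I need the energies. For these, values are gas-phase free energy (1 atm, 298 K, low modes after Grimme), measured from the complex of the two partners. Both energies and geometries stem from OrbMol v2, a neural network potential. How high is the climb? The calculation returns a barrier of 5.3 kcal/mol. And where does the step finish? Computed, it has a reaction energy of -19.5 kcal/mol, from the first minimum to the last. Only one starting arrangement and conformer of the partners was followed. The potential imitates ωB97M-V with def2-TZVPD. A hydrogen bond that is not drawn joins a hydroxyl hydrogen of the substrate to a carbonyl oxygen of the methyl acrylate at all three points.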